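Which bonds have to be made and broken in the step `COC(=O)[C@@:2]12C=[C:4](C(=O)N(C)C)[C@@H:6]([N:10]=[N:8]1)[N:5]=[N:3]2>>COC(=O)[c:2]1c[c:4](C(=O)N(C)C)[cH:6][n:10][n:8]1.[N:5]#[N:3]`, and how high is its barrier?

The step drawn here, read from left to right, is a retro-Diels-Alder loss of dinitrogen from the bicyclic adduct of an azine and an alkyne.

C2-N3 and N5-C6 are the two bonds that break, and no bond forms between atoms that are unbonded in the reactant. The reactant is a bicyclic compound with eight ring atoms: its bridgeheads are C2 and C6, and three bridges of two atoms each join them. One bridge is the pair N3 and N5, joined by a double bond. A second is the pair N8 and N10, also joined by a double bond. The third is C4 and an unlabelled carbon bearing hydrogen, again joined by a double bond. Bridgehead C2 carries the methyl ester group and is bonded to N3, N8 and the unlabelled carbon. Bridgehead C6 carries a hydrogen and is bonded to N5, N10 and C4, and C4 carries the dimethylamide group. The two breaking bonds are the ones that tie the N3-N5 pair to the bridgeheads; this pair is lost as dinitrogen, `[N:5]#[N:3]`, and N3-N5 rises to a triple bond. The product `COC(=O)[c:2]1c[c:4](C(=O)N(C)C)[cH:6][n:10][n:8]1` has one six-membered ring with N8 and N10 adjacent, in which C2 bears the methyl ester group and C6 its hydrogen. C2-N8, C6-N10 and C6-C4, each drawn single in the reactant, gain double-bond character, and N10-N8, drawn double there, gives up part of its double-bond character.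

In the steps of this class one molecule passes through the saddle point; either barrier is a height above the reactant at its lowest located minimum; energies, harmonic frequencies and geometries are from B3LYP-D3(BJ)/def2-SVP, the gas ideal, 1 atm, 298.15 K. A free energy of activation holds more than the electronic barrier: the changes in zero-point energy and thermal enthalpy, and the entropy change times minus the temperature. This step's barrier: 1.1 kcal/mol in electronic energy, 0.5 kcal/mol in free energy; the correction is -0.6 kcal/mol. Among 53 steps of this class the correction runs from -1.0 kcal/mol to -0.7 kcal/mol in four cases of five, with -0.8 kcal/mol as its median; the step told here lies over that range. Once 0.8 kcal/mol was taken off, the electronic barrier came within the margin, 0.2 kcal/mol, of the barrier in free energy in at least four of five counted steps; estimate a further step likewise. The rule's answer for this step is 0.3 kcal/mol, the calculated barrier 0.5 kcal/mol; they part by 0.2 kcal/mol: inside the margin; the margin is the greater distance from the median to an end of the range, so a step past the end nearer the median may still fall inside it.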